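`CC(=O)N(C)[C:8]1=[CH:2][CH2:11][CH:5]=[CH:4][CH2:10]1`

The one substituent on the ring stands at C8: an amide nitrogen that carries a methyl group and an acetyl group, and C8 is the direct neighbour of the reacting carbon C10. The whole scheme, with its labels, is `CC(=O)N(C)[C:8]1=[CH:2][CH2:11][CH:5]=[CH:4][CH2:10]1>>CC(=O)N(C)[c:8]1[cH:2][cH:11][cH:5][cH:4][cH:10]1.[H][H]`. The step drawn here, read from left to right, is a loss of dihydrogen from a cyclohexa-1,4-diene to an arene.

The reactant `CC(=O)N(C)[C:8]1=[CH:2][CH2:11][CH:5]=[CH:4][CH2:10]1` is a six-membered carbon ring with two double bonds, C2-C8 and C4-C5. A methylene carbon separates these double bonds on each side: C10 lies between C8 and C4, and C11 lies between C2 and C5. Each methylene carbon holds two hydrogens, and one of each pair reacts: H10 on C10 and H11 on C11. The other hydrogen on each of these carbons stays in place. C2, C4 and C5 each bear one hydrogen, and these stay in place too. C10 and C11 stand three ring bonds apart by either route around the ring, so H10 and H11 start out on carbons across the ring from each other.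

The nitrogen stays on C8 on both sides of the arrow, and its methyl and acetyl groups are untouched. All the changes lie in the ring and its two departing hydrogens. Two bonds break, H11-C11 and C10-H10, and one new bond forms, H11-H10. Around the ring, C11-C2, C11-C5, C8-C10 and C10-C4 are drawn as single bonds in the reactant, and each gains double-bond character. C2-C8 and C4-C5 lose double-bond character.

What comes out is the benzene ring of `CC(=O)N(C)[c:8]1[cH:2][cH:11][cH:5][cH:4][cH:10]1`, in which C10 and C11 each bear one hydrogen, and a separate hydrogen molecule `[H][H]`, made of H10 and H11.

Counted from the reactant at its lowest located minimum; in this class one molecule passes through the saddle point; all at B3LYP-D3(BJ)/def2-SVP, geometries and harmonic frequencies too, as an ideal gas at 298.15 K and 1 atm. A Gibbs free energy of activation adds to the electronic barrier the changes in zero-point energy, thermal enthalpy and, times minus the temperature, entropy. This reaction's barrier: 46.6 kcal/mol in electronic energy, 43.5 kcal/mol in free energy; the correction is -3.1 kcal/mol. 74 reactions counted for the class: a median correction of -4.0 kcal/mol, four in five between -4.3 kcal/mol and -3.5 kcal/mol; here it lies over that range. A margin of 0.5 kcal/mol around the electronic barrier less 4.0 kcal/mol took in at least four in five of these reactions: keep it for a further reaction. Here: 46.6 kcal/mol less 4.0 kcal/mol leaves 42.6 kcal/mol, against 43.5 kcal/mol computed: 0.9 kcal/mol apart, outside the margin.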